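In `Fc1cc(F)cc([C:6]#[N+:8][CH2-:3])c1.C1CC[C:9](=[O:7])C1>>Fc1cc(F)cc([C:6]2=[N:8][CH2:3][O:7][C:9]23CCCC3)c1` the bonds to be made are C6-C9 and C3-O7, and C9-O7 drops to a single bond. The step drawn here, read from left to right, is a 1,3-dipolar cycloaddition of a nitrile ylide to a carbonyl group.

Two molecules stand on the left. The ylide carries a benzene ring with two fluorine atoms, meta to each other, and each of them is meta to the ring carbon that bears C6. From C6 a triple bond leads to N8, and N8 is bonded to C3, a methylene end. N8 bears a positive formal charge and C3 a negative one. The other molecule is cyclopentanone, a saturated five-membered ring with one carbonyl group. Its carbonyl carbon is C9, its oxygen is O7, and C9 has two ring methylene groups as neighbours.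

Each new bond joins an atom of the ylide to an atom of the ketone: C6 gains C9 as a neighbour, and C3 gains O7. On the right stands one neutral molecule with two five-membered rings that share a single carbon atom. One ring is the carbocycle of the ketone; the other holds one oxygen, one nitrogen and three carbons. The shared atom is C9, which bears O7, C6 and the two ring methylene groups. No pair of atoms bonded on the left is parted on the right. C6 keeps the difluorophenyl ring and has a double bond to N8. C3 keeps both its hydrogens and lies between N8 and O7, and neither of these two atoms of the ylide carries a formal charge on this side.

All energies are electronic energies in the gas phase; by reaction energy is meant the difference between the separate, relaxed molecules of the two sides; the geometries come from B3LYP-D3(BJ)/def2-SVP and stay the same at both levels. From B3LYP/def2-SVP to B3LYP-D3(BJ)/def2-SVP this step's reaction energy goes from -43.5 kcal/mol to -52.6 kcal/mol: a shift of -9.1 kcal/mol. Over 66 counted steps of this class, the shift has its median at -7.1 kcal/mol; -8.9 kcal/mol to -5.2 kcal/mol holds eight of ten; this step, one of those counted, lies under that span. With a further step of this class in hand, the class's rule gives that step's reaction energy at B3LYP-D3(BJ)/def2-SVP as the one at B3LYP/def2-SVP less 7.1 kcal/mol, with a margin of 1.9 kcal/mol, that span's farthest reach from its median; such a margin covers the move from one level to the other and says nothing of the error left at the second. This step by the rule: -43.5 kcal/mol less 7.1 kcal/mol comes to -50.6 kcal/mol; the value computed at B3LYP-D3(BJ)/def2-SVP is -52.6 kcal/mol; the two values lie 2.0 kcal/mol apart, outside the margin; the rule aside, 9.1 kcal/mol separates the value at B3LYP/def2-SVP from the value at B3LYP-D3(BJ)/def2-SVP.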